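Student: Given `C[N:6](C)[C:7](=O)[C:5](C)(C)[OH:2]>>C[N:6](C)[C:5](C)(C)[C:7](=O)[OH:2]`, which bonds have to be made and broken?

Tutor: C5-N6 forms and C7-O2 forms, while C5-O2 breaks and N6-C7 breaks. A class here gathers steps in which the same bonds change; in this step a carbon-nitrogen bond forms, a carbon-oxygen bond forms, a carbon-nitrogen bond breaks and a carbon-oxygen bond breaks; its fellow members are steps that start from one molecule, from two public data sets, recomputed here. The class takes in which changing bonds share an atom and leaves out all else in a structure; in size the members go up to 9 non-hydrogen atoms.

Let us take the reactant atom by atom. It is one neutral molecule, an amide with a tertiary alcohol carbon right next to its carbonyl group. C7 is the carbonyl carbon, and it bears the carbonyl oxygen, the amide nitrogen N6 and the carbon C5. N6 carries two methyl groups besides C7. C5 carries two methyl groups, the hydroxyl oxygen O2 and C7, and it has no hydrogen of its own. O2 bears one hydrogen. Of the four reacting atoms, C5 and C7 are bonded directly to each other, and N6 and O2 each sit on one of these two carbons. At the saddle point the reacting atoms form a ring of four atoms: C5, N6, C7 and O2. The product is a carboxylic acid, neutral as well, with an amine on the neighbouring carbon: C5 now bears N6 with its two methyl groups, and C7 now bears O2 with its hydrogen beside the carbonyl oxygen.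

One level throughout, B3LYP-D3(BJ)/def2-SVP, geometries and harmonic frequencies included; 298.15 K, an ideal gas at 1 atm; in this class one molecule passes through the saddle point; each barrier is taken from the minimum at the reactant end of the path. A Gibbs free energy of activation adds to the electronic barrier the changes in zero-point energy, thermal enthalpy and, times minus the temperature, entropy. In electronic energy the barrier is 77.4 kcal/mol, in free energy 73.8 kcal/mol: this step's correction comes to -3.6 kcal/mol. Counted over 104 of the class's steps, the correction has a median of -4.1 kcal/mol; the middle four fifths reach from -5.5 kcal/mol to -2.4 kcal/mol; the step told here lies inside that range. To estimate a further step of this class, take 4.1 kcal/mol off its electronic barrier and expect to be within 1.7 kcal/mol, as for at least four in five counted steps. On this step the rule predicts 73.3 kcal/mol, the calculation finds 73.8 kcal/mol, 0.5 kcal/mol away, inside the margin.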